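On seeing `CC(C)(C)[C@@H]1C[C@:6]2(C)[N:9]=[N:8][C@H:4]1[N:3]=[N:7]2>>CC(C)(C)[C@@H]1C[C:6](C)=[N:9][N:8]=[CH:4]1.[N:3]#[N:7]`, the forecaster thought of a cage about to give up dinitrogen. The step drawn here, read from left to right, is a retro-Diels-Alder loss of dinitrogen from the bicyclic adduct of an azine and an alkene.

What can be read from the drawing alone? The bridgeheads C4 and C6 are tied together by three bridges of two atoms each: N3 and N7, N8 and N9, and a saturated pair of carbons. The carbon of that pair joined to C4 bears the tert-butyl group. C6 carries a methyl group and C4 carries a hydrogen. Two bonds break, C6-N7 and N3-C4, and the N7-N3 unit leaves as a free molecule. What remains is a six-membered ring.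

The forecaster reasoned that forming dinitrogen and a conjugated ring would make the step strongly exothermic. The forecaster concluded that the transition state should come early on the path, with both carbon-nitrogen bonds moderately stretched. The forecaster judged the cage fragile and expected a low barrier. It argued that the nitrogen bridges should push electron density into the breaking bonds. The methyl group on C6 should help that centre, so C6-N7 should run a little ahead of N3-C4. C4 would get less help from its hydrogen, and the forecaster expected C6-N7 to be the slightly longer of the two at the transition state.

A sceptic starts with distances, and a stretch needs a starting point. The optimised cage begins with C6-N7 at 1.49 Å at the reactant end of the path and N3-C4 at 1.48 Å. What kind of point lies between the two ends? The structure found there has a single imaginary frequency of 525i cm-1. This saddle point has C6-N7 at 1.83 Å at the transition state. The forecast of 2.14 Å for C6-N7 was 0.31 Å too long. The second breaking bond appears with N3-C4 at 1.80 Å. The forecast of 2.07 Å for N3-C4 was 0.27 Å too long.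

Distances leave open how much bonding remains, so bond orders have to be asked for. Charges are IAO charges and bond orders are Wiberg bond orders in the IAO basis, at B3LYP-D3(BJ)/def2-SVP. The two breaking bonds carry a C6-N7 bond order of 0.54 at the transition state and an N3-C4 bond order of 0.58. What of the other bonds? In the drawing, C6-N9 and C4-N8 rise to double bonds, N8-N9 drops to a single bond, and N7-N3 ends as the triple bond of dinitrogen. The ring around the departing unit shows a C6-N9 bond order of 1.26, a C4-N8 bond order of 1.28 and an N8-N9 bond order of 1.53. The departing unit itself has an N7-N3 bond order of 2.34.

How far along the way does that place the saddle point? C6-N7 stands at 44% of its change in bond order, and N3-C4 stands at 40% of its change in bond order. The blind forecast that the transition state would be early does not hold: this is a central transition state.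

Do the two bonds part in one motion, or one at a time? The path runs in one stage, and along the path C6-N7 and N3-C4 change together. The imaginary mode can be asked the same question. Of the stretching of the two breaking bonds in the imaginary mode, C6-N7 makes up 50%.

Does charge shift anywhere on the way? The calculation assigns N7 with a charge of -0.12 e at the reactant end of the path and N7 with a charge of -0.06 e at the transition state. At the other end of the departing unit stand N3 with a charge of -0.11 e at the reactant end of the path and N3 with a charge of -0.05 e at the transition state. The bridgehead carbons remain to be checked. One has C6 with a charge of 0.16 e at the reactant end of the path and C6 with a charge of 0.17 e at the transition state, the other C4 with a charge of 0.01 e at the reactant end of the path and C4 with a charge of 0.02 e at the transition state.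

Energies come last, and they need a stated convention. What follows is electronic energy at ωB97X-D/def2-SVP on geometries from B3LYP-D3(BJ)/def2-SVP in the gas phase wherever nothing else is named, with each barrier counted from the minimum at the reactant end of the path. The whole step comes to a -33.3 kcal/mol reaction energy in electronic energy between the minima at the two ends of the path at ωB97X-D/def2-SVP//B3LYP-D3(BJ)/def2-SVP in the gas phase.

Does a surrounding medium alter the climb? Going from the gas phase to the SMD (solvation model based on density) continuum model of acetonitrile at B3LYP-D3(BJ)/def2-SVP, in electronic energy, moves the barrier, counted from the reactant at its lowest located minimum, by 0.5 kcal/mol, which counts as about the same. Going from the gas phase to the SMD (solvation model based on density) continuum model of toluene at B3LYP-D3(BJ)/def2-SVP, in electronic energy, moves the barrier, counted from the reactant at its lowest located minimum, by 0.4 kcal/mol, which counts as about the same.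

How high is the climb, and how much does the answer depend on the method? On the geometries optimised at B3LYP-D3(BJ)/def2-SVP, the saddle point's and those of the minima on both sides, the barrier in electronic energy above the minimum at the reactant end of the path in the gas phase comes to 9.3 kcal/mol at B3LYP-D3(BJ)/def2-SVP, 8.9 kcal/mol at B3LYP/6-31G(d), 11.8 kcal/mol at M06-2X/6-31G(d), 12.4 kcal/mol at ωB97X-D/def2-TZVP and 13.6 kcal/mol at ωB97X-D/def2-SVP. The blind forecast of 14.0 kcal/mol for the barrier in electronic energy above the minimum at the reactant end of the path at ωB97X-D/def2-SVP//B3LYP-D3(BJ)/def2-SVP in the gas phase was 0.4 kcal/mol too high, which counts as a hit.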